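I start with the bonds in `Cl[C:10]1=[CH:12][CH:7]=[CH:4][CH2:5][CH2:9]1.O=C1OC(=O)[CH:8]=[CH:6]1>>Cl[c:10]1[cH:12][cH:7][cH:4][cH:5][cH:9]1.O=C1OC(=O)[CH2:8][CH2:6]1`: H5-C6 and H9-C8 have to form, H5-C5 and C9-H9 have to break. The step drawn here, read from left to right, is a transfer of two hydrogens from a dihydroarene to an alkene, drawn as one step. I read the left side now. `Cl[C:10]1=[CH:12][CH:7]=[CH:4][CH2:5][CH2:9]1` is a six-membered ring with one chlorine. `O=C1[CH:6]=[CH:8]C(=O)O1` is a five-membered ring with two carbonyl groups. H5 sits on C5, H9 sits on C9, and C5 is bonded to C9. C5 and C9 belong to the chlorinated ring; C6 and C8 form the carbon-carbon double bond of the other ring. C6-C8 drops to a single bond. C5-C9 gains double-bond character. On the right I find `Clc1ccccc1` and `O=C1CCC(=O)O1`.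

That settles the bonds, and I turn to the height of the saddle point. How high is it? Is it one number? What happens to that number when I change the kind of energy, then the level, then the medium?

I fix my convention: the level is ωB97M-V/def2-TZVP//B3LYP-D3(BJ)/def2-SVP in the gas phase and the energies are given in electronic energy, unless something else is named; a barrier is counted from the separated molecules. The calculation finds a barrier in electronic energy above the separated molecules at ωB97M-V/def2-TZVP//B3LYP-D3(BJ)/def2-SVP in the gas phase that comes to 30.0 kcal/mol.

I walk on from that bare number, one kind of energy at a time. The next kind takes me to a barrier in electronic energy with zero-point energy above the separated molecules at ωB97M-V/def2-TZVP//B3LYP-D3(BJ)/def2-SVP in the gas phase that comes to 26.5 kcal/mol. Then I reach a barrier in enthalpy above the separated molecules at ωB97M-V/def2-TZVP//B3LYP-D3(BJ)/def2-SVP in the gas phase that comes to 26.2 kcal/mol. Free energy comes next, and I write down a barrier in free energy (harmonic, 1 atm) above the separated molecules at ωB97M-V/def2-TZVP//B3LYP-D3(BJ)/def2-SVP in the gas phase that comes to 38.4 kcal/mol. I change the treatment of the low modes and arrive at a barrier in free energy (low modes after Grimme, 1 atm) above the separated molecules at ωB97M-V/def2-TZVP//B3LYP-D3(BJ)/def2-SVP in the gas phase that comes to 39.5 kcal/mol. The standard state of a free energy for dissolved species is the fixed concentration to which each species is referred. I switch to that reference and note a barrier in free energy (harmonic, 1 M) above the separated molecules at ωB97M-V/def2-TZVP//B3LYP-D3(BJ)/def2-SVP in the gas phase that comes to 36.5 kcal/mol. With the low modes treated again, I settle on a barrier in free energy (low modes after Grimme, 1 M) above the separated molecules at ωB97M-V/def2-TZVP//B3LYP-D3(BJ)/def2-SVP in the gas phase that comes to 37.6 kcal/mol.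

Now I leave the geometries alone and turn to the level. Keeping the structures of the saddle point and of the minima on both sides as B3LYP-D3(BJ)/def2-SVP gave them, the barrier in electronic energy above the separated molecules in the gas phase is 18.3 kcal/mol at B3LYP-D3(BJ)/def2-SVP, 27.6 kcal/mol at M06-2X/6-31G(d), 15.0 kcal/mol at PBE0-D3(BJ)/def2-SVP, 23.2 kcal/mol at ωB97X-D/def2-SVP and 30.0 kcal/mol at ωB97M-V/def2-TZVP. I measure these against the level of the geometry, one by one. I begin here: in electronic energy in the gas phase, the change from B3LYP-D3(BJ)/def2-SVP to M06-2X/6-31G(d)//B3LYP-D3(BJ)/def2-SVP raises the barrier, counted from the separated molecules, by 9.3 kcal/mol. Next, in electronic energy in the gas phase, the change from B3LYP-D3(BJ)/def2-SVP to PBE0-D3(BJ)/def2-SVP//B3LYP-D3(BJ)/def2-SVP lowers the barrier, counted from the separated molecules, by 3.3 kcal/mol. And in electronic energy in the gas phase, the change from B3LYP-D3(BJ)/def2-SVP to ωB97X-D/def2-SVP//B3LYP-D3(BJ)/def2-SVP raises the barrier, counted from the separated molecules, by 4.9 kcal/mol.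

The medium comes last. I try two solvents, each with two continuum models. For the polar pair of runs, going from the gas phase to a conductor-like polarizable continuum model of acetonitrile at B3LYP-D3(BJ)/def2-SVP, in electronic energy, lowers the barrier, counted from the separated molecules, by 1.3 kcal/mol, and going from the gas phase to the SMD (solvation model based on density) continuum model of acetonitrile at B3LYP-D3(BJ)/def2-SVP, in electronic energy, moves the barrier, counted from the separated molecules, by 0.9 kcal/mol, which counts as about the same. I go on to the other solvent: going from the gas phase to a conductor-like polarizable continuum model of toluene at B3LYP-D3(BJ)/def2-SVP, in electronic energy, moves the barrier, counted from the separated molecules, by 0.7 kcal/mol, which counts as about the same, and going from the gas phase to the SMD (solvation model based on density) continuum model of toluene at B3LYP-D3(BJ)/def2-SVP, in electronic energy, moves the barrier, counted from the separated molecules, by 0.2 kcal/mol, which counts as about the same.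

Where does the step lead? The step has a reaction energy of -37.6 kcal/mol in electronic energy between the minima at the two ends of the path at B3LYP-D3(BJ)/def2-SVP in the gas phase. It shows a reaction energy of -38.0 kcal/mol in electronic energy between the minima at the two ends of the path at ωB97M-V/def2-TZVP//B3LYP-D3(BJ)/def2-SVP in the gas phase.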